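Bonds to sort out in `COC(C[CH2:8][C:2](=O)[CH:1]=[N+:7]=[N-:3])OC>>COC(C[CH2:8][CH:1]=[C:2]=O)OC.[N:7]#[N:3]`: C8-C1 has to form, while C8-C2 and C1-N7 have to break. The step drawn here, read from left to right, is a Wolff rearrangement. The reactant is an open-chain diazo ketone, with the carbonyl carbon C2 flanked by two carbons. On one side stands C1, which bears one hydrogen and the diazo group: C1 is double-bonded to N7, N7 carries the formal positive charge, and the terminal N3 carries the formal negative charge. On the other side stands C8, a methylene carbon. Its chain runs through a second methylene to a carbon bearing two methoxy groups, a dimethyl acetal end. What is new in the larger product is the ketene unit: C2-C1 rises to a double bond, C2 is bonded to C1 and its oxygen alone, and C1 bears its hydrogen and C8. The other product is dinitrogen, with N7 and N3 joined by a triple bond where the diazo group has them drawn with a double bond. Electronic energies in the gas phase, barriers from the reactant at its lowest located minimum; both levels on geometries from B3LYP-D3(BJ)/def2-SVP. Between B3LYP/def2-SVP and B3LYP-D3(BJ)/def2-SVP this step's barrier moves by -1.3 kcal/mol: from 44.5 kcal/mol to 43.2 kcal/mol. The class's own record, 107 steps computed alike: a median move of 0.0 kcal/mol, eight of ten from -0.8 kcal/mol to +0.7 kcal/mol: this step lies under the lower end of that span. The class's median move is small, 0.0 kcal/mol, so it is the allowance that counts; what carries over to a next step computed alike is the barrier at B3LYP/def2-SVP plus the class's median, with an allowance of 0.8 kcal/mol, as an estimate of the barrier at B3LYP-D3(BJ)/def2-SVP: eight of ten or more of the counted steps lay inside. This step's own barriers, 44.5 kcal/mol at B3LYP/def2-SVP and 43.2 kcal/mol at B3LYP-D3(BJ)/def2-SVP, differ by 1.3 kcal/mol; the sum with the median, 44.5 kcal/mol, is 1.3 kcal/mol off, outside the allowance. This step is one of the 107 steps counted. B3LYP-D3(BJ)/def2-SVP puts this step's barrier too high: on the same geometries ωB97M-V/def2-TZVP gives 34.3 kcal/mol.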